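`F/[CH:7]=[CH:8]/[CH:2]=[CH2:6].C[N:3]=[O:5]>>C[N:3]1[CH2:6][CH:2]=[CH:8][C@@H:7](F)[O:5]1`

`[CH2:6]=[CH:2][CH:8]=[CH2:7].C[N:3]=[O:5]>>C[N:3]1[CH2:6][CH:2]=[CH:8][CH2:7][O:5]1`

The two reactions drawn here belong to one class: read from left to right, each is a hetero-Diels-Alder reaction of a diene with a heterodienophile.

What stays the same in both reactions is the heterodienophile, nitrosomethane: N3 carries the methyl group and is doubly bonded to O5. The diene in each is a chain of four carbons, C6, C2, C8 and C7, with double bonds at C6-C2 and C8-C7 and a single bond at C2-C8. Two bonds form in both the fluoro member and the hydrogen member, C6-N3 and C7-O5. No bond breaks as drawn. C6-C2, C8-C7 and N3-O5 each drop to a single bond, and C2-C8 rises to a double bond. The one group that is changed sits on C7, an atom that takes up a new bond: the fluoro member has fluorine there, the hydrogen member hydrogen. Each product is a six-membered ring of N3, C6, C2, C8, C7 and O5, with the methyl group on N3; in the fluoro member's product C7 is a stereocentre bearing fluorine, and in the hydrogen member's product C7 is a methylene group.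

A gap is called only where it is larger than 1.0 kcal/mol; a barrier means, for both members, the height above the separated molecules; no structure is optimised anew for either level: the geometries are those of B3LYP-D3(BJ)/def2-SVP; every barrier below is an electronic energy in the gas phase.

For the fluoro member the barrier at B3LYP-D3(BJ)/def2-SVP is 3.4 kcal/mol, for the hydrogen member it is 4.5 kcal/mol, a gap of 1.1 kcal/mol with the fluoro member as the lower.

The barriers at B3LYP-D3(BJ)/def2-TZVP are 7.6 kcal/mol for the fluoro member and 8.5 kcal/mol for the hydrogen member: the two lie 0.9 kcal/mol apart, too close to call.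

From B3LYP-D3(BJ)/def2-SVP to B3LYP-D3(BJ)/def2-TZVP the fluoro member's barrier moves by +4.2 kcal/mol and the hydrogen member's by +4.0 kcal/mol; taken as the hydrogen member's barrier less the fluoro member's, the gap is +1.1 kcal/mol at B3LYP-D3(BJ)/def2-SVP and +0.9 kcal/mol at B3LYP-D3(BJ)/def2-TZVP, a move of 0.2 kcal/mol.

Across 509 counted pairs of 516 reactions in this class, the same change of level moves a barrier by 3.8 kcal/mol in the median and a pair's gap by 0.3 kcal/mol, sizes without sign; eight of ten gaps move by 0.9 kcal/mol or less; 357 of the pairs have a gap that is called at B3LYP-D3(BJ)/def2-SVP: at B3LYP-D3(BJ)/def2-TZVP the order is kept in 334 of these, turned round in 1 and too close to call in 22; this pair is one of those counted.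

With a further pair of the class in view, what the gap is at B3LYP-D3(BJ)/def2-SVP serves as the estimate at B3LYP-D3(BJ)/def2-TZVP, and eight of ten stay within 0.9 kcal/mol of that; against a gap's 0.3 kcal/mol, a barrier's own median move is 3.8 kcal/mol: twice as much or more; these numbers are on the change of level alone, not on how true either level is.

With 0.2 kcal/mol, the move of this pair's gap lies within the allowance of 0.9 kcal/mol; and the order that is called at B3LYP-D3(BJ)/def2-SVP cannot be called at B3LYP-D3(BJ)/def2-TZVP.

How often such an estimate holds was counted on some computed cases of the class; for further cases it may hold less often.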